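The bonds to make and break in `CN1[CH2:9][C:2](c2ccc([N+](=O)[O-])cc2)=[C:4](C)[CH2:5]1>>Cn1[cH:9][c:2](-c2ccc([N+](=O)[O-])cc2)[c:4](C)[cH:5]1.[H][H]` are these: H9-H5 forms, H9-C9 breaks and C5-H5 breaks. The step drawn here, read from left to right, is a loss of dihydrogen from a five-membered ring (a 1,4-elimination across the ring).

On the left stands a single molecule, a dihydropyrrole: a ring of one nitrogen and four carbons, with a methyl group on the nitrogen. Its carbon-carbon double bond lies between C2 and C4. C2 carries a para-nitrophenyl group and C4 carries a methyl group. The nitro group is the one place with formal charges, plus on its nitrogen and minus on one oxygen, and the molecule as a whole is neutral. C9 and C5 are the two ring methylene groups. H9 is one of the two hydrogens on C9, and H5 is one of the two hydrogens on C5. Neither C2 nor C4 bears a hydrogen, so both hydrogens that leave come from those methylene groups.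

On the right stand two molecules. One is the pyrrole `C[c:4]1[cH:5]n(C)[cH:9][c:2]1-c1ccc([N+](=O)[O-])cc1`, in which C9 and C5 each bear one hydrogen. The other is dihydrogen `[H][H]`, its two atoms being H9 and H5. In a Kekulé drawing of the pyrrole, C9-C2 rises to a double bond and C4-C5 rises to a double bond, while C2-C4 drops to a single bond.

In this class one molecule becomes two; for both reaction energies the reactant side's energy is taken off the product side's: a difference between the separate, relaxed molecules of the two sides; a single level serves throughout, B3LYP-D3(BJ)/def2-SVP in the gas phase, for geometries and harmonic frequencies too. This step's reaction energy: 5.0 kcal/mol in electronic energy, -2.6 kcal/mol with zero-point energy; the correction is -7.6 kcal/mol. Zero-point energy is what vibrations hold even at absolute zero; where one molecule splits, some of its vibrations turn into translation and rotation of the two parts, which takes from the product side's zero-point energy. Whatever the class, over 8,144 computed steps in which one molecule becomes two, the largest with 24 non-hydrogen atoms, the corrections have their median at -3.8 kcal/mol; -5.0 kcal/mol to -2.4 kcal/mol holds four in five; a step of an unknown class can go by this: take 3.8 kcal/mol off its electronic reaction energy, give or take 1.4 kcal/mol. In this one class 210 steps are counted: median correction -7.7 kcal/mol, four fifths of them between -8.9 kcal/mol and -7.6 kcal/mol; this step lies at the upper end of that range. On a further step of the class the estimate of the reaction energy with zero-point energy is its electronic reaction energy less 7.7 kcal/mol, give or take 1.2 kcal/mol (how far that range reaches from its median); neither margin says how accurate a reaction energy is at this level: each measures the spread of the correction. This step by the coarser rule: 1.2 kcal/mol, against -2.6 kcal/mol from the calculation, a gap of 3.8 kcal/mol, outside that rule's margin of 1.4 kcal/mol. The class's rule, worked likewise: 5.0 kcal/mol less 7.7 kcal/mol gives -2.7 kcal/mol, 0.1 kcal/mol from the computed -2.6 kcal/mol, inside the class's margin of 1.2 kcal/mol; on this step the class's rule is the closer of the two.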